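Question: for the step `[C:8]([O:9][c:7]1[cH:1][cH:13][c:3]([cH:2][cH:12]1)/C=C1/C(/C(CCC1)=C/c1ccc(cc1)C)=O)(C)(C)[CH:11]=[CH2:4]>>C1(=O)/C(=C/[C:3]2[CH:13]=[CH:1][C:7](=[O:9])[C@H:12]([CH:2]=2)[CH2:4][CH:11]=[C:8](C)C)CCC/C1=C\c1ccc(C)cc1`, what is the barrier, and how long are C4-C12 and C8-O9 at the transition state?

The forecaster pictured a single concerted shift of the allyl unit from oxygen onto the ring. The forecaster reasoned that the ring would give up its benzene character in the product, and that nothing in this step would restore it. It reasoned that this loss would weigh on the barrier. The forecaster argued that the two methyl groups would make C8 a tertiary centre. Such a centre should weaken the bond to oxygen and should stabilise positive charge developing on the allyl fragment. The transition state should then be looser and more dissociative than for the ether without those methyl groups. It should have an allyl-cation-like fragment and a phenoxide-like ring. Bond breaking should run ahead of bond making. The forecaster concluded that the barrier would lie beneath that of the unsubstituted ether. The conjugated unit at the para position was thought to be too remote to change this much. The forecaster expected the forming C4-C12 bond to be long at the transition state, because C4 would be only beginning to engage a ring carbon reluctant to be attacked. The breaking C8-O9 bond should be stretched well beyond its normal length, since the tertiary centre should be ready to ionise.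

This is the Claisen rearrangement of an allyl aryl ether.

Now the structures as drawn. In the reactant O9 links the ring carbon C7 to C8, and C8 bears two methyl groups and the vinyl unit of C11 and C4. In the product C4 is bonded to the ring carbon C12, which carries one hydrogen, O9 is a carbonyl oxygen on C7, and C8 and O9 are no longer bonded. One bond forms, C4-C12, and one breaks, C8-O9. C4-C11 drops to a single bond, while C11-C8 becomes double.

The energies and geometries rest on the neural network potential OrbMol v2. The scale is gas-phase electronic energy, from the path's first minimum, except where stated. GFN2-xTB supplied the bond orders, of Wiberg's kind.

Energetically, this step carries a reaction energy of 8.8 kcal/mol between the two end minima. For the height of the step, the calculation arrives at a barrier of 33.6 kcal/mol. The blind forecast of 31.0 kcal/mol for the barrier lies 2.6 kcal/mol under the calculated value. The path began from one initial conformer.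

Around the ring, the saddle point has a bond order of 1.18 for C7-C12 at the saddle, a bond order of 1.17 for C7-C1 and a bond order of 1.29 for C12-C2. Two other ring bonds show a bond order of 1.50 for C2-C3 and a bond order of 1.63 for C13-C1. The link between the oxygen and the ring shows a bond order of 1.46 for O9-C7. The allyl unit carries a bond order of 1.41 for C11-C8 and a bond order of 1.48 for C4-C11. The forming and the breaking bond show a bond order of 0.33 for C4-C12 and a bond order of 0.25 for C8-O9.

The geometry of the saddle point has C4-C12 measuring 2.17 Å at the transition state. The guess of 2.50 Å for C4-C12 is 0.33 Å longer than the calculated value. For comparison, the calculation finds a C4-C12 length of 1.57 Å at the end of the path. On the breaking side, the optimised structures have C8-O9 measuring 1.46 Å at the reactant end and C8-O9 measuring 2.15 Å at the saddle. The forecast of 2.30 Å for C8-O9 is 0.15 Å longer than the calculated value. The potential stands in for ωB97M-V in def2-TZVPD. To match DFT on similar steps, the energy of the saddle point was lowered by three tenths of a kcal/mol.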